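`CC(C)[C:9]1=[C:10](Cl)[C:7](=[O:2])[C:6](=[O:4])[O:3]1`

Let me read the drawing. I see one ring with five atoms. Going round it, I count O3, C6, C7, C10 and C9. C9 carries the isopropyl group and C10 carries the chlorine. C9 and C10 share the ring's double bond. C7 is a carbonyl carbon with O2 on it. C6 is a carbonyl carbon too, with O4 on it. These two carbonyl carbons sit next to each other. O3 is the ring oxygen, and it links C6 to C9. Now the step itself: `CC(C)[C:9]1=[C:10](Cl)[C:7](=[O:2])[C:6](=[O:4])[O:3]1>>CC(C)[C:9]([C:10](Cl)=[C:7]=[O:2])=[O:3].[C-:6]#[O+:4]`. The step drawn here, read from left to right, is a loss of carbon monoxide from a furan-2,3-dione to an alpha-oxoketene.

I compare the two sides atom by atom. C6 departs with O4 as one small molecule. That takes two breaks: O3-C6 breaks and C6-C7 breaks. No bond forms in the drawing. O3 stays on C9, and O3-C9 rises to a double bond. C7 stays on C10, and C7-C10 rises to a double bond. C10-C9 drops to a single bond, and O4-C6 rises to a triple bond. The ring is gone. The chlorine stays on C10, the isopropyl group stays on C9, and C7 keeps O2.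

That much the structures give me. They leave open where on the path things happen and how high the path climbs. For that I need the calculation. What follows is electronic energy at B3LYP-D3(BJ)/def2-SVP in the gas phase wherever nothing else is named, with each barrier counted from the minimum at the reactant end of the path. By bond order is meant the Wiberg bond order in the IAO basis.

I start with O3-C6 and C6-C7, the two bonds that must go. Do they change together or one after the other? Along the path C6-C7 lags behind O3-C6. O3-C6 is half changed at 24% of the stretch of the path in which the bonds change, and C6-C7 is half changed at 42% of that stretch. Along the path the bonds change in one stage.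

Now the top of the climb. Where does the transition state lie? The transition state comes at 53% of the stretch of the path in which the bonds change, and judged by how far the bond changes have come, the transition state is late. I look at C6 there, the atom held by O3 and C7. 53% into the stretch of the path in which the bonds change, the electronic energy at B3LYP-D3(BJ)/def2-SVP in the gas phase stands at 30.7 kcal/mol above the minimum at the reactant end of the path; O3-C6 is 2.16 Å long (bond order 0.19), C6-C7 is 2.16 Å long (0.29). How high is this barrier? In the calculation the path has a barrier in electronic energy above the minimum at the reactant end of the path at B3LYP-D3(BJ)/def2-SVP in the gas phase that comes to 30.7 kcal/mol, beside a barrier in electronic energy above the minimum at the reactant end of the path at ωB97M-V/def2-TZVP//B3LYP-D3(BJ)/def2-SVP in the gas phase that comes to 31.0 kcal/mol.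

I stay with C6 and go on along the path. Its two old partners are O3 and C7. 98% into the stretch of the path in which the bonds change, the electronic energy at B3LYP-D3(BJ)/def2-SVP in the gas phase stands at 27.1 kcal/mol above the minimum at the reactant end of the path; O3-C6 is 2.51 Å long (bond order 0.07), C6-C7 is 2.73 Å long (0.04). At 98% of that stretch the path is not yet at its end: the energy there lies 5.2 kcal/mol above the minimum at the product end of the path. The calculation finds a reaction energy of 21.9 kcal/mol in electronic energy between the minima at the two ends of the path at B3LYP-D3(BJ)/def2-SVP in the gas phase.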